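A: Start with `Clc1ccccc1[C:4](=[O:3])/[CH:9]=[CH:8]\[O:2][SiH3:7]`. A silyl group sits on O2, O2 sits on C8, and C8 is joined through C9 to C4. C4 bears the carbonyl oxygen O3 and a 2-chlorophenyl group.

B: And the partner?

A: `CC(C)C[C:4](=[O:3])/[CH:9]=[CH:8]\[O:2][SiH3:7]` carries that chain too, with an isobutyl group on C4 in place of the 2-chlorophenyl group.

B: What happens to the chain?

A: The step as drawn is `Clc1ccccc1[C:4](=[O:3])/[CH:9]=[CH:8]\[O:2][SiH3:7]>>Clc1ccccc1/[C:4]([O:3][SiH3:7])=[CH:9]/[CH:8]=[O:2]`. O3-Si7 forms and O2-Si7 breaks in the same step. C4-C9 rises to a double bond, and so does C8-O2. O3-C4 drops to a single bond, and so does C9-C8.

B: Where does the change sit relative to all this?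

A: On C4, next to O3, the atom that receives Si7.

B: What would one expect from these structures?

A: The forecaster pictured a partial negative charge spread along the chain from O2 to O3 at the transition state. It reasoned that the isobutyl group would do nothing to spread that charge. It mistakenly held that the 2-chlorophenyl ring should accept some of that charge, which conjugation spreads over O2, C9 and O3 but not into a group on C4, and it expected the chlorine to pull further density away. The forecaster concluded that the 2-chlorophenyl member would have the lower barrier, and it guessed a gap between the two.

B: And the order of the barriers?

A: Energies are given in electronic energy at ωB97M-V/def2-TZVP//B3LYP-D3(BJ)/def2-SVP in the gas phase, unless something else is named, and a barrier is counted from the minimum at the reactant end of the path. On that order, the blind forecast that the 2-chlorophenyl member would have the lower barrier does not hold: the barrier in electronic energy above the minimum at the reactant end of the path at ωB97M-V/def2-TZVP//B3LYP-D3(BJ)/def2-SVP in the gas phase for the isobutyl member, 4.8 kcal/mol, is lower than that for the 2-chlorophenyl member, 6.2 kcal/mol.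

B: The gap?

A: The blind forecast of 1.5 kcal/mol for the gap by which the 2-chlorophenyl member would lie below the other, both barriers taken in electronic energy above the minimum at the reactant end of the path at ωB97M-V/def2-TZVP//B3LYP-D3(BJ)/def2-SVP in the gas phase, came out 2.9 kcal/mol too large.

B: From one member to the other, then?

A: The barrier in electronic energy above the minimum at the reactant end of the path at ωB97M-V/def2-TZVP//B3LYP-D3(BJ)/def2-SVP in the gas phase of the isobutyl member lies 1.4 kcal/mol below that of the 2-chlorophenyl member.

B: Now the transition states. The group stands on C4, next to O3. The bonds to ask about are O3-Si7 and then O2-Si7, and then the charges on the atoms they join.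

A: By bond order is meant the Wiberg bond order in the IAO basis, by charge the IAO charge, at B3LYP-D3(BJ)/def2-SVP. For those bonds and atoms, the two members are about the same in the share of its change in bond order that O3-Si7 has made, the share of its change in bond order that O2-Si7 has made, the charge on O3, the charge on O2 and the charge on Si7, all at the transition state. Along the path, the transition state is central in both members.

B: Where does the step end?

A: The reaction energy in electronic energy between the minima at the two ends of the path at ωB97M-V/def2-TZVP//B3LYP-D3(BJ)/def2-SVP in the gas phase for the 2-chlorophenyl member, 1.6 kcal/mol, and that for the isobutyl member, 1.2 kcal/mol, are about the same.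

B: Is there a second reading of the two barriers?

A: The geometry method alone gives a 5.7 kcal/mol barrier in electronic energy above the minimum at the reactant end of the path at B3LYP-D3(BJ)/def2-SVP in the gas phase for the 2-chlorophenyl member. Beside it stands a 5.1 kcal/mol barrier in electronic energy above the minimum at the reactant end of the path at B3LYP-D3(BJ)/def2-SVP in the gas phase for the isobutyl member.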